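Start with the groups at the reacting atoms in the step as drawn, `C[C@H:5]1[C:9](=O)[CH:7]=[C:3]1c1cccc(C(F)(F)F)c1>>C/[CH:5]=[C:3](\c1cccc(C(F)(F)F)c1)[CH:7]=[C:9]=O`. C5 carries a methyl group and one hydrogen. C3 carries a phenyl ring with a trifluoromethyl group at its meta position. C7 carries one hydrogen, and C9 carries the carbonyl oxygen.

As drawn, from left to right, this step is an electrocyclic ring opening of a cyclobutenone to a vinylketene.

What is the reactant? The molecule `C[C@H]1C(=O)C=C1c1cccc(C(F)(F)F)c1` is a four-membered ring of carbon atoms, with a ketone and one double bond in that ring.

How are its ring atoms linked? C9 is bonded to C5 and to C7, C7 is double-bonded to C3, and C3 is bonded back to C5. C5 is the one stereocentre of the reactant.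

Which bond breaks? C9-C5 breaks, and the ring is opened into a chain. This is the one bond broken, and no bond forms between atoms that were apart.

What is new in the product? The molecule is `C/[CH:5]=[C:3](/[CH:7]=[C:9]=O)c1cccc(C(F)(F)F)c1`. C3-C5 rises to a double bond, C7-C3 drops to a single bond, and C9-C7 rises to a double bond. C9 now bears two double bonds, one to C7 and one to oxygen, as the ketene end of the open chain. C5 is no longer a stereocentre, and across its double bond to C3 the methyl group stands cis to the aryl ring.

In this class one molecule passes through the saddle point; level, geometries and harmonic frequencies: B3LYP-D3(BJ)/def2-SVP, gas phase; both barriers count from the reactant at its lowest located minimum.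

A barrier with zero-point energy is the electronic barrier plus the change in the energy that vibrations retain at absolute zero.

This step's barrier is 25.0 kcal/mol in electronic energy and 23.2 kcal/mol with zero-point energy: a correction of -1.8 kcal/mol.

-1.7 kcal/mol is the median correction over 649 of the class's steps, and -1.9 kcal/mol to -1.5 kcal/mol holds four in five of them; the step told here lies inside that range.

To estimate a further step of this class, take 1.7 kcal/mol off its electronic barrier and expect to be within 0.2 kcal/mol, as for at least four in five counted steps.

25.0 kcal/mol less 1.7 kcal/mol leaves 23.3 kcal/mol; computed: 23.2 kcal/mol; the gap, 0.1 kcal/mol, lies inside the margin.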